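Student: In `N#CC[C:5]#[N+:9][S-:8].CC[CH:3]=[C:7](C)C>>CC[C@H:3]1[S:8][N:9]=[C:5](CC#N)[C:7]1(C)C`, how high is the barrier, how long are the new bonds at the transition state, and what does that transition state look like?

Tutor: The forecaster thought that the cyanomethyl group on C5 would make this carbon the more electrophilic end of the dipole. Before we follow that thought, let us read the structures. As drawn, from left to right, this step is a 1,3-dipolar cycloaddition of a nitrile sulfide to an alkene. Partner A is `N#CC[C:5]#[N+:9][S-:8]`, which bears C5, S8 and N9, and partner B is `CC[CH:3]=[C:7](C)C`, which bears C3 and C7.

Partner A has its cyanomethyl group on C5, and the chain runs from C5 through N9 to S8. Partner B has an ethyl group on C3 and two methyl groups on C7. The two new bonds are C5-C7 and S8-C3. C7-C3 drops to a single bond. The product is drawn with a five-membered ring.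

Now back to the forecaster. It reasoned that C5 should reach for C7, the more substituted alkene carbon, which it took for the more electron-rich one, probably mistakenly, since alkyl groups polarise the π bond towards the less substituted carbon, here C3. The two methyl groups on C7 were expected to make this approach costly. The large, soft sulfur should close onto C3, the carbon with the ethyl group. The forecaster reasoned that carbon-carbon bonds are shorter and stronger than carbon-sulfur bonds. It also reasoned that sulfur bonds form over longer distances. The forecaster expected C5-C7 at the transition state to be clearly the shorter of the two contacts, with S8-C3 the longer one.

For the barrier, the forecaster judged the nitrile sulfide to be a reactive dipole with a low-lying empty orbital. It reasoned that the electron-rich alkene should help. It also reasoned that the methyl groups on C7 and the loss of conjugation in the dipole should push the barrier back up. The forecaster weighed these against each other and settled on one figure above the complex of the two partners. It assumed a strongly exothermic reaction, and it concluded that the transition state would be central.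

Now let us turn to the calculation. The path has a single stage. Take the distances on that path before the energies.

The optimised saddle point has C5-C7 at 2.28 Å at the transition state. The forecast of 2.25 Å for C5-C7 is 0.03 Å shorter than the calculated value and counts as a hit. Across the sulfur side of the structure, the calculation shows S8-C3 at 2.86 Å. The forecast of 2.55 Å for S8-C3 is 0.31 Å shorter than the calculated value. For scale, compare C5-C7 at 1.54 Å at the product end of the path and S8-C3 at 1.86 Å.

How high is the climb? Unless something else is named, an energy here is an electronic energy at ωB97M-V/def2-TZVP on geometries from B3LYP-D3(BJ)/def2-SVP in the gas phase, and a barrier is counted from the complex of the two partners. Start with the frontier orbitals of the two molecules, since they tell us which pairing lies closer. The gap from the HOMO of partner B to the LUMO of partner A at B3LYP-D3(BJ)/def2-SVP, 5.2 eV, is smaller than the gap from the HOMO of partner A to the LUMO of partner B at B3LYP-D3(BJ)/def2-SVP, 7.0 eV.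

Next comes the price of reshaping the two molecules for the transition state. The electronic distortion energy of partner B at B3LYP-D3(BJ)/def2-SVP in the gas phase, 8.1 kcal/mol, is smaller than that of partner A, 13.9 kcal/mol. Once reshaped, the two partners meet with an electronic interaction energy of -18.2 kcal/mol between the two distorted partners at the transition state at B3LYP-D3(BJ)/def2-SVP in the gas phase. The 13.9 kcal/mol of electronic energy to distort partner A, the 8.1 kcal/mol of electronic energy to distort partner B and the electronic interaction energy of -18.2 kcal/mol between them add up to the barrier of 3.8 kcal/mol in electronic energy above the separated molecules at B3LYP-D3(BJ)/def2-SVP in the gas phase. The figure you asked about is a barrier of 16.4 kcal/mol in electronic energy above the complex of the two partners at ωB97M-V/def2-TZVP//B3LYP-D3(BJ)/def2-SVP in the gas phase. The blind forecast of 17.0 kcal/mol for the barrier in electronic energy above the complex of the two partners at ωB97M-V/def2-TZVP//B3LYP-D3(BJ)/def2-SVP in the gas phase lies 0.6 kcal/mol over the calculated value and counts as a hit.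

From the saddle point, the path runs on to the product, and the step as a whole has a reaction energy of -51.2 kcal/mol in electronic energy between the minima at the two ends of the path at ωB97M-V/def2-TZVP//B3LYP-D3(BJ)/def2-SVP in the gas phase.

That leaves your last question, the look of the transition state. By bond order is meant the Wiberg bond order in the IAO basis, by charge the IAO charge, at B3LYP-D3(BJ)/def2-SVP. The two new contacts show a bond order of 0.26 for C5-C7 at the transition state and a bond order of 0.22 for S8-C3. The two other changing bonds show a bond order of 2.17 for C5-N9 and a bond order of 1.59 for C7-C3. C5-C7 has covered 27% of the way to its product bond order, and S8-C3 has covered 23% of the way to its product bond order. The two forming bonds have made 25% of their change in bond order on average. On the position of the saddle point along the path, the blind forecast that the transition state would be central does not hold: this is an early transition state.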